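`Clc1ccc(/[CH:6]=[S+:1]/[O-:2])cc1.FC(F)(F)[C:4]#[CH:9]>>FC(F)(F)[C:4]1=[CH:9][O:2][S:1][C@@H:6]1c1ccc(Cl)cc1`

`Clc1ccc(/[CH:6]=[S+:1]/[O-:2])cc1.c1coc([C:4]#[CH:9])c1>>Clc1ccc([C@@H:6]2[S:1][O:2][CH:9]=[C:4]2c2ccco2)cc1`

Each of the two reactions drawn here, read from left to right, is a 1,3-dipolar cycloaddition of a sulfine (a thiocarbonyl oxide) to an alkyne.

The same sulfine serves in the trifluoromethyl member and in the 2-furyl member. Its carbon C6 carries one hydrogen and a phenyl ring with chlorine in the para position, and a double bond joins C6 to S1. S1 in turn bears O2; as drawn, S1 has a formal positive charge and O2 a formal negative charge. The partner in each member is a terminal alkyne: C9 carries hydrogen, and a triple bond joins it to C4. In both reactions two bonds form, C6-C4 and O2-C9. No atom loses a neighbour: C6-S1 drops to a single bond, and C4-C9 stands in the product as a double bond. S1 and O2 remain neighbours and carry no formal charge in the drawn product. The one group that is changed sits on C4, an atom that gains a bond: the trifluoromethyl member has a carbon with three fluorines there, and the 2-furyl member has a furan ring, joined through the ring carbon next to the furan oxygen. Each product is a five-membered ring of C6, S1, O2, C9 and C4 in that order, with the double bond between C4 and C9. In that ring C6 is a stereocentre bearing hydrogen and the chlorophenyl ring, and C9 keeps its hydrogen.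

The kind of energy and the level stay the same throughout: electronic energy, at B3LYP-D3(BJ)/def2-SVP; both members' barriers are counted from the separated molecules; at 1.0 kcal/mol or less a gap counts as too close to call; the energies in both media rest on the geometries optimised in the gas phase.

In the gas phase one finds a barrier of 4.4 kcal/mol for the trifluoromethyl member and of 7.8 kcal/mol for the 2-furyl member: the two lie 3.4 kcal/mol apart, and the trifluoromethyl member has the lower barrier.

In a conductor-like polarizable continuum model of toluene the barrier is 6.1 kcal/mol for the trifluoromethyl member and 9.8 kcal/mol for the 2-furyl member, a gap of 3.7 kcal/mol with the trifluoromethyl member as the lower.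

From the gas phase to the conductor-like model of toluene the trifluoromethyl member's barrier moves by +1.7 kcal/mol and the 2-furyl member's by +2.0 kcal/mol; the 2-furyl member's barrier less the trifluoromethyl member's makes a gap of +3.4 kcal/mol before the change and of +3.7 kcal/mol after, a move of 0.3 kcal/mol.

Across 562 counted pairs of 457 reactions in this class, 1.6 kcal/mol is the median size of a barrier's move and 0.2 kcal/mol that of a gap's; eight of ten gaps move by 0.5 kcal/mol or less; where the gap is called in the gas phase, in 276 pairs, the order holds in the conductor-like model of toluene in 243, turns in none and is too close to call in 33; this pair is one of those counted.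

When a further pair of the class is taken up, the estimate of the gap in the conductor-like model of toluene is the gap in the gas phase, to within 0.5 kcal/mol in eight cases of ten; a barrier by itself moves by 1.6 kcal/mol in the median, at least twice as far as a gap (0.2 kcal/mol); what is counted is what the change of medium does to a pair's gap, not the error of the continuum model.

This pair's own move of the gap, 0.3 kcal/mol, lies within the 0.5 kcal/mol that covers eight cases of ten; the trifluoromethyl member has the lower barrier in the gas phase and in the conductor-like model of toluene alike: the order holds.

How often such an estimate holds was counted on some computed cases of the class; for further cases it may hold less often.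

Oxidised sulfur needs a larger basis than def2-SVP. Outside that comparison, on the same geometries, the more reliable ωB97M-V/def2-TZVP gives gas-phase barriers of 14.4 kcal/mol for the trifluoromethyl member and 18.6 kcal/mol for the 2-furyl member.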